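On seeing `C[N:9]([SiH3:4])[C:3](c1ccoc1)=[O:5]>>C/[N:9]=[C:3](\c1ccoc1)[O:5][SiH3:4]`, the forecaster pictured silicon bridging nitrogen and oxygen in a cyclic arrangement. The step drawn here, read from left to right, is a 1,3-shift of a silyl group from nitrogen to oxygen. In the reactant, Si4 is bonded to N9, which also carries a methyl group and is bonded to C3. C3 bears the furan ring and a double bond to O5. In the product, Si4 is bonded to O5 and N9 is joined to C3 by a double bond. As drawn, Si4-O5 forms, Si4-N9 breaks, N9-C3 rises to a double bond and C3-O5 drops to a single bond.

The forecaster reasoned that silicon would tolerate hypercoordination readily. That tolerance should hold the barrier down. The forecaster argued that the cyclic arrangement would still cost something. It reasoned that disturbing the amide group would add a further cost. The forecaster thought the methyl group on N9 would slightly stabilize the developing imine nitrogen. It expected the furan oxygen to lower the positive character building on C3. The forecaster assumed no strong electronic bias from a silyl group with only hydrogens on it. From these costs the forecaster inferred a definite value for the barrier. The forecaster reasoned that both silicon bonds would be partly formed at the bridging geometry. It expected oxygen and nitrogen to compete comparably for silicon. The forecaster concluded that the transition state would be central and nearly symmetric. It expected the breaking bond to be slightly longer than the forming one, and it assigned each of the two a definite length.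

The computed structures begin with the nitrogen side. Here the calculation has an Si4-N9 distance of 1.80 Å at the reactant end of the path, and the optimised saddle point has an Si4-N9 distance of 2.02 Å at the transition state. The forecast of 2.05 Å for Si4-N9 is 0.03 Å longer than the calculated value and counts as a hit. Next comes the oxygen side, where the optimised structures have an Si4-O5 distance of 1.72 Å at the product end of the path and an Si4-O5 distance of 1.92 Å at the transition state. The forecast of 2.00 Å for Si4-O5 is 0.08 Å longer than the calculated value and counts as a hit.

Distances give one view of the saddle point, and electron counts give another. By bond order is meant the Wiberg bond order in the IAO basis, by charge the IAO charge, at B3LYP-D3(BJ)/def2-SVP. The two silicon contacts show an Si4-O5 bond order of 0.47 at the transition state and an Si4-N9 bond order of 0.47. The two bonds at C3 show an N9-C3 bond order of 1.51 and a C3-O5 bond order of 1.25. For silicon, the calculation assigns a charge of 0.75 e on Si4 at the reactant end of the path and a charge of 0.78 e on Si4 at the transition state. N9 carries a charge of -0.42 e on N9 at the reactant end of the path and a charge of -0.35 e on N9 at the transition state, and O5 carries a charge of -0.50 e on O5 at the reactant end of the path and a charge of -0.54 e on O5 at the transition state.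

How far have the bonds come? Si4-O5 has covered 59% of the way to its product bond order. Si4-N9 has covered 46% of the way to its product bond order. On average the two forming and breaking bonds stand at 53% of their change in bond order, and the calculation assigns the saddle point a synchronicity of 0.88 at the transition state. The blind forecast that the transition state would be central holds: the saddle point is central.

The energy of the step remains. The path has a single stage. Energies are given in electronic energy at ωB97M-V/def2-TZVP//B3LYP-D3(BJ)/def2-SVP in the gas phase, unless something else is named, and a barrier is counted from the reactant at its lowest located minimum. Between the two ends of the step lies a 2.9 kcal/mol reaction energy in electronic energy between the separate, relaxed molecules of the two sides at ωB97M-V/def2-TZVP//B3LYP-D3(BJ)/def2-SVP in the gas phase. A continuum medium can be tested on the climb. Going from the gas phase to the SMD (solvation model based on density) continuum model of acetonitrile at B3LYP-D3(BJ)/def2-SVP, in electronic energy, moves the barrier, counted from the reactant at its lowest located minimum, by 0.1 kcal/mol, which counts as about the same. The toluene medium gives a parallel figure: going from the gas phase to the SMD (solvation model based on density) continuum model of toluene at B3LYP-D3(BJ)/def2-SVP, in electronic energy, moves the barrier, counted from the reactant at its lowest located minimum, by 0.0 kcal/mol, which counts as about the same. The height itself comes from several methods on one set of geometries. With the saddle point and the minima on both sides kept as optimised at B3LYP-D3(BJ)/def2-SVP, the barrier in electronic energy above the reactant at its lowest located minimum in the gas phase comes to 12.2 kcal/mol at B3LYP-D3(BJ)/def2-SVP, 9.9 kcal/mol at B3LYP/6-31G(d), 13.3 kcal/mol at M06-2X/6-311+G(d,p), 10.9 kcal/mol at ωB97X-D/def2-TZVP and 10.1 kcal/mol at ωB97M-V/def2-TZVP. The blind forecast of 26.0 kcal/mol for the barrier in electronic energy above the reactant at its lowest located minimum at ωB97M-V/def2-TZVP//B3LYP-D3(BJ)/def2-SVP in the gas phase lies 15.9 kcal/mol over the calculated value.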